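Student: What can I read off this step from its structures, and how do I carry its reaction energy over to a further step?

Tutor: Start with the groups at the reacting atoms. On the left stand `Fc1ccc([C:3]#[N+:2][O-:8])cc1`, where C3 carries a fluorophenyl group with the fluorine para to C3, and `CCO[C:7]#[CH:1]`, where C7 carries an ethoxy group through its oxygen and C1 is the terminal carbon with its one hydrogen. On the right stands a single molecule, the isoxazole `CCO[c:7]1[c:3](-c2ccc(F)cc2)[n:2][o:8][cH:1]1`.

The step drawn here, read from left to right, is a 1,3-dipolar cycloaddition of a nitrile oxide to an alkyne.

In the nitrile oxide, the chain of C3, N2 and O8 is the three-atom partner: C3 is triply bonded to N2, N2 bears a formal positive charge and O8 a formal negative charge. In the alkyne, C7 and C1 are the two-atom partner, joined by a triple bond. Two bonds are new on the product side. C3-C7 forms between the nitrile oxide carbon and the alkyne carbon that bears the ethoxy group. O8-C1 forms between the oxygen and the terminal alkyne carbon. These two bonds close a five-membered ring of C3, N2, O8, C1 and C7. No bond between these atoms is gone on the product side. C3-N2, a triple bond on the left, is drawn as a double bond on the right, and C7-C1 likewise. The product is drawn with no formal charge on N2 or O8.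

A single level serves throughout, B3LYP-D3(BJ)/def2-SVP in the gas phase, for geometries and harmonic frequencies too; in this class two molecules become one; for both reaction energies the reactant side's energy is taken off the product side's: a difference between the separate, relaxed molecules of the two sides; free energies are for ideal gases at 298.15 K, each species at 1 atm. In electronic energy the reaction energy is -84.7 kcal/mol, in free energy -66.6 kcal/mol: this step's correction comes to +18.1 kcal/mol. By itself the entropy term is +14.7 kcal/mol: of two molecules' translation and rotation only one molecule's is left in the product; zero-point energy and thermal enthalpy make up the other +3.4 kcal/mol of the correction. Across all classes, over 22,021 computed steps in which two molecules become one (none larger than 28 non-hydrogen atoms), around a median of +18.1 kcal/mol, four in five of the corrections lie from +16.1 kcal/mol to +19.7 kcal/mol; so a step of no known class is estimated by its electronic reaction energy plus 18.1 kcal/mol, with 2.0 kcal/mol as the margin. That margin comes from the classes counted, most of them cycloadditions, and does not hold for every class: many steps that join two molecules add only about 15 kcal/mol. Set apart as this class, 231 counted steps show a median correction of +18.6 kcal/mol, with +17.1 kcal/mol to +20.4 kcal/mol for four in five; this step's own correction lies inside that range. The finer rule puts the reaction energy in free energy of a further step of the class at its electronic reaction energy plus 18.6 kcal/mol, margin 1.8 kcal/mol, that range's farthest reach from its median; such a margin covers the correction alone and says nothing of how accurate either reaction energy is. For this step the coarser estimate, -66.6 kcal/mol, meets the computed value to the tenth. By the class's median, -84.7 kcal/mol plus 18.6 kcal/mol, the estimate for this step is -66.1 kcal/mol: a gap of 0.5 kcal/mol to the computed -66.6 kcal/mol, inside the class's margin of 1.8 kcal/mol; the nearer estimate is the coarser one.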